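Exam question: follow the step `Clc1ccc(/[CH:2]=[S+:8]/[O-:1])cc1.N#CC[C:4]#[CH:9]>>N#CC[C:4]1=[CH:9][O:1][S:8][C@@H:2]1c1ccc(Cl)cc1` along its path, and state where its transition state lies and how high its barrier is.

The answer starts from the drawing. In the sulfine `[O-:1]/[S+:8]=[CH:2]/c1ccc(Cl)cc1`, C2 carries one hydrogen and a chlorophenyl ring, with the chlorine para to C2, and C2 is double-bonded to S8. S8 in turn carries O1. As drawn, S8 bears a formal positive charge and O1 a formal negative charge. In the alkyne `[CH:9]#[C:4]CC#N`, C9 is the terminal carbon and carries a hydrogen, while C4 carries a methylene group, and that methylene carries the cyano group. The atoms at the two ends of the chain C2, S8, O1 thus face the two carbons of the triple bond.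

The step drawn here, read from left to right, is a 1,3-dipolar cycloaddition of a sulfine (a thiocarbonyl oxide) to an alkyne.

Two bonds form, C2-C4 and O1-C9. A five-membered ring closes, made up of C2, C4, C9, O1 and S8. C2-S8 drops to a single bond. C4-C9 is triple in the alkyne and double in `N#CC[C:4]1=[CH:9][O:1][S:8][C@@H:2]1c1ccc(Cl)cc1`, where C9 carries O1 and its hydrogen, and C4 carries C2 and the cyanomethyl group. C2 is now a ring carbon bonded to S8, C4, the chlorophenyl ring and its hydrogen. The two formal charges are absent from the drawing of this ring.

From here on, unless something else is named, an energy here is an electronic energy at B3LYP-D3(BJ)/def2-SVP in the gas phase, and a barrier is counted from the complex of the two partners. Also, the charges are IAO charges and the bond orders are of Wiberg's kind, in the IAO basis.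

The atom pairs to look at are C2 with C4 and O1 with C9. At 25% of the stretch of the path in which the bonds change the electronic energy at B3LYP-D3(BJ)/def2-SVP in the gas phase is 16.5 kcal/mol above the complex of the two partners, with C2-C4 at 2.41 Å (bond order 0.18), O1-C9 at 2.18 Å (0.21).

Where does the transition state lie? The transition state lies at 37% of the stretch of the path in which the bonds change. Judged by how far the bond changes have come, the transition state is early. The path runs in one stage.

How high is the barrier? The step has a barrier in electronic energy above the complex of the two partners at B3LYP-D3(BJ)/def2-SVP in the gas phase that comes to 18.1 kcal/mol. Beside it stands a barrier in electronic energy above the complex of the two partners at ωB97M-V/def2-TZVP//B3LYP-D3(BJ)/def2-SVP in the gas phase that comes to 24.3 kcal/mol.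

What do C2-C4 and O1-C9 look like on the product side of the transition state? At 76% of the stretch of the path in which the bonds change the electronic energy at B3LYP-D3(BJ)/def2-SVP in the gas phase is 12.8 kcal/mol below the complex of the two partners, with C2-C4 at 1.89 Å (bond order 0.80), O1-C9 at 1.61 Å (0.88). At 76% of that stretch the path is not yet at its end: the energy there lies 41.8 kcal/mol above the minimum at the product end of the path. The step carries a -54.6 kcal/mol reaction energy in electronic energy between the minima at the two ends of the path at B3LYP-D3(BJ)/def2-SVP in the gas phase. The def2-SVP basis is too small for the bonds of oxidised sulfur. This step's reaction energy is better taken from ωB97M-V/def2-TZVP, which on the same geometries gives -48.5 kcal/mol.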